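Imagine you are the forecaster. You have the structures, the bonds that change, the level and the medium in front of you, and you have no number of the calculation at all. Here is what you see: `COC(=O)[C@H]1[C@@H](C(F)(F)F)[C@H:5]2[CH:7]=[CH:1][C@@H:6]1[C:3](=O)[O:2]2>>O=[C:3]=[O:2].COC(=O)[C@H]1[C@@H](C(F)(F)F)[CH:5]=[CH:7][CH:1]=[CH:6]1`. As drawn, from left to right, this step is a retro-Diels-Alder loss of carbon dioxide from the bicyclic adduct of a 2-pyrone and an alkene.

Read the reactant with me. C5 and C6 are the bridgeheads. One bridge runs from C5 through C7 and C1 to C6 and holds the double bond. A second runs from C5 through O2 and C3 to C6, and C3 is the carbonyl carbon. The third passes through two saturated carbons: the one beside C6 bears the ester group, and the one beside C5 bears the trifluoromethyl group. What has to happen? C6-C3 and C5-O2 break. C7-C5 and C6-C1 rise to double bonds, and C1-C7 drops to a single bond. O2-C3 rises to a double bond in the carbon dioxide that leaves.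

What would you say about the transition state from this view? The forecaster reasoned that C5-O2 should be the weaker of the two bonds. It reasoned that the oxygen should carry the developing charge separation well, and that C5-O2 should therefore stretch further than C6-C3. The forecaster assumed that the ester group and the trifluoromethyl group should have a small effect on the barrier. The forecaster judged that carbon dioxide should leave this skeleton on moderate heating, and that the barrier should be sized to match. The forecaster argued that a very stable small molecule would offset the two broken bonds, and that the transition state should sit midway. The forecaster guessed a length for each breaking bond and a height for the barrier.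

Now open the calculation, and take the carbon-carbon bond. The path carries you from a C6-C3 distance of 1.52 Å at the reactant end of the path to a C6-C3 distance of 1.76 Å at the transition state. The forecast of 2.10 Å for C6-C3 is 0.34 Å longer than the calculated value.

What about the bond to oxygen? Here the path runs from a C5-O2 distance of 1.45 Å at the reactant end of the path to a C5-O2 distance of 2.23 Å at the transition state. The forecast of 2.25 Å for C5-O2 is 0.02 Å longer than the calculated value and counts as a hit.

How far has each bond come? The bond orders are of Wiberg's kind, in the IAO basis and the charges are IAO charges, at B3LYP-D3(BJ)/def2-SVP. In the calculated structure you find C6-C3 with a bond order of 0.62 at the transition state and C5-O2 with a bond order of 0.25. C6-C3 stands at 34% of its change in bond order, and C5-O2 stands at 72% of its change in bond order. On average the two breaking bonds stand at 53% of their change in bond order. The blind forecast that the transition state would be central holds: the transition state is central.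

And the bonds that only change their order? The same structure holds C6-C1 with a bond order of 1.25 at the transition state, C7-C5 with a bond order of 1.48 and C1-C7 with a bond order of 1.42. The departing unit has O2-C3 with a bond order of 1.50. Along the path the bonds change in one stage, and the transition state carries a single imaginary frequency of 455i cm-1. Along the path C5-O2 changes before C6-C3.

That leaves the height of the climb. Barriers are counted from the minimum at the reactant end of the path; unless something else is named they are given in electronic energy with zero-point energy, in the gas phase, at M06-2X/def2-TZVP//B3LYP-D3(BJ)/def2-SVP. In the calculation, with the saddle point and the minima on both sides kept as optimised at B3LYP-D3(BJ)/def2-SVP, the barrier in electronic energy with zero-point energy above the minimum at the reactant end of the path in the gas phase comes to 30.4 kcal/mol at B3LYP-D3(BJ)/def2-SVP, 40.2 kcal/mol at M06-2X/6-31G(d), 33.8 kcal/mol at PBE0-D3(BJ)/def2-TZVP, 34.4 kcal/mol at ωB97X-D/6-311+G(d,p) and 38.2 kcal/mol at M06-2X/def2-TZVP. The blind forecast of 32.0 kcal/mol for the barrier in electronic energy with zero-point energy above the minimum at the reactant end of the path at M06-2X/def2-TZVP//B3LYP-D3(BJ)/def2-SVP in the gas phase lies 6.2 kcal/mol under the calculated value.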